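`CCC[C@@:3](C)([CH3:6])[N+:7](=[O:9])[O-:4]`

How do H6-O4, H6-C6 and C3-N7 change in this step: `CCC[C@@:3](C)([CH3:6])[N+:7](=[O:9])[O-:4]>>CCC[C:3](C)=[CH2:6].[N:7](=[O:9])[OH:4]`?

As drawn, from left to right, this step is a five-centre loss of nitrous acid from a nitroalkane.

H6-O4 is the new bond on the product side, while H6-C6 and C3-N7 break. The left side is a single molecule, a tertiary nitroalkane. Its carbon C3 carries no hydrogen: it holds the nitro nitrogen N7, a propyl chain and two methyl groups. C6 is the carbon of one of those methyl groups, and H6 is one of its three hydrogens. In the nitro group N7 bears a formal positive charge and the singly bonded O4 a formal negative one, and O9 is the doubly bonded oxygen. The right side has two molecules. One is an alkene: C6-C3 rises to a double bond, with C6 as the methylene end. The other is nitrous acid, in which N7 and O4 carry no formal charge and O4 is the hydroxyl oxygen.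

Energies, geometries and harmonic frequencies alike come from B3LYP-D3(BJ)/def2-SVP, gas phase; both reaction energies are differences between the separate, relaxed molecules of the two sides, product side less reactant side; throughout this class one molecule becomes two; 298.15 K, every species an ideal gas at 1 atm. For this step the calculation gives a reaction energy of 28.4 kcal/mol in electronic energy and of 12.4 kcal/mol in free energy: its correction is -16.0 kcal/mol. By itself the entropy term is -12.9 kcal/mol: each of the two products has translation and rotation of its own, where the one reactant had a single share; the remaining -3.1 kcal/mol of the correction comes from zero-point energy and thermal enthalpy. Over 8,144 computed steps of every class in which one molecule becomes two (up to 24 non-hydrogen atoms), the middle one of the corrections is -15.1 kcal/mol; four in five stay between -17.1 kcal/mol and -13.3 kcal/mol; for a step whose class is not counted, that gives: electronic reaction energy less 15.1 kcal/mol, margin 2.0 kcal/mol. The margin is too narrow for some kinds of splitting, though, which take off about 18 kcal/mol. Narrowed to this class (66 counted steps) the median correction is -16.3 kcal/mol and four in five fall between -17.2 kcal/mol and -15.7 kcal/mol; this step lies inside that range. With the class known, take 16.3 kcal/mol off a further step's electronic reaction energy to get the one in free energy, with a margin of 0.9 kcal/mol (how far that range reaches from its median); it is the correction's spread that the margin measures: how accurate the reaction energy is at this level is another matter. Here the rule by the count of molecules yields 13.3 kcal/mol and the calculation 12.4 kcal/mol: a gap of 0.9 kcal/mol, inside that rule's margin of 2.0 kcal/mol. The class's rule yields 28.4 kcal/mol less 16.3 kcal/mol, that is 12.1 kcal/mol, and leaves 0.3 kcal/mol to the computed 12.4 kcal/mol: inside the class's margin of 0.9 kcal/mol; of the two the class's rule lands nearer.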